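A: The bonds to deal with in `CC(=O)O[C:4]1=[CH:9][CH2:3]S[CH2:8]1>>CC(=O)O[c:4]1[cH:9][cH:3]s[cH:8]1.[H][H]` are few: H3-H8 forms, H3-C3 breaks and C8-H8 breaks.

B: Where do those hydrogens sit in the drawn reactant?

A: The reactant has a five-membered ring of C4, C9, C3, the sulfur and C8. C3 and C8 are the two methylene carbons, each bonded to the sulfur, and each gives up one hydrogen: H3 from C3, H8 from C8.

B: So the pair leaves from two different carbons with the sulfur between them. What stays on those carbons?

A: One hydrogen each, in the product `CC(=O)O[c:4]1[cH:9][cH:3]s[cH:8]1`. C9 carries one hydrogen on both sides of the arrow, and C4 bears the acetoxy group on both sides.

B: And the double bond of the ring?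

A: In the reactant it stands between C9 and C4. Drawn with alternating bonds, the product has its double bonds elsewhere: C3-C9 rises to a double bond, C4-C8 rises to a double bond, and C9-C4 drops to a single bond.

B: Does any ring atom leave?

A: None does. The ring stays five-membered, the sulfur stays bonded to C3 and C8, and the one new bond is H3-H8, which makes up the second product, molecular hydrogen.

B: That gives one saddle point between one reactant and two products. How high is it?

A: No structure was relaxed in a solvent: each number there rests on single points at the gas-phase geometries and is set against the gas phase; energies are electronic, at B3LYP-D3(BJ)/def2-SVP, the barrier counted from the minimum at the reactant end of the path; 0.5 kcal/mol or less counts as about the same. The calculation finds a barrier of 61.6 kcal/mol in the gas phase for this step.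

B: The conductor-like model raises the barrier by 0.3 kcal/mol in acetonitrile and raises it by 0.2 kcal/mol in toluene: both count as about the same as in the gas phase.

A: SMD raises the barrier by 0.7 kcal/mol in acetonitrile and raises it by 0.8 kcal/mol in toluene.

B: Between the conductor-like model and SMD the barrier differs most for toluene: by 0.6 kcal/mol, SMD's being the higher.

A: The charges are IAO charges.

B: The named atoms are the ring atoms C3, C4, C8 and C9 and the hydrogens H3 and H8; at them H3-H8 forms, H3-C3 breaks, C8-H8 breaks, C3-C9 rises to a double bond, C4-C8 rises to a double bond and C9-C4 drops to a single bond.

A: The named atoms bear 0.35 e less charge, whatever its sign, at the transition state than at the reactant end of the path.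

B: Take 100 steps computed alike whose named atoms bear over 0.10 e less charge, signs aside, at the transition state: acetonitrile in the conductor-like model lowers the barrier in 31 of them, leaves it about the same in 35 and raises it in 34; this step is among the 35 with about the same barrier; in SMD acetonitrile raises this step's barrier.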